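The forecaster thought of a ring at once on seeing `COC(=O)C[C:2]#[N+:4][S-:1].C[Se][CH:6]=[CH2:5]>>COC(=O)C[C:2]1=[N:4][S:1][C@H:6]([Se]C)[CH2:5]1`. The forecaster expected both ends of the dipole to add across the carbon-carbon double bond.

The step drawn here, read from left to right, is a 1,3-dipolar cycloaddition of a nitrile sulfide to an alkene.

Partner A is `COC(=O)C[C:2]#[N+:4][S-:1]`, which bears S1, C2 and N4, and partner B is `[CH2:5]=[CH:6][Se]C`, which bears C5 and C6.

What can be read off the drawing? Two bonds form, C2-C5 and S1-C6. The product has a double bond at C2-N4 and a single bond at C5-C6. C6 carries the methylseleno group and C5 is a methylene end, while C2 carries the methylene that leads to the ester group.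

Which end should meet which? The forecaster reasoned that the methylseleno group would raise the occupied orbital of the alkene. It reasoned that this orbital would have its largest coefficient on C5. The forecaster judged C2 to be the more electrophilic end of the dipole. C5 should therefore attack C2. The forecaster expected C2-C5 to be the tighter contact at the transition state. It expected S1-C6 to stay wider, since carbon-sulfur bonds should form from a larger distance. Both contacts received a definite length in the forecast.

How high should the climb be? The forecaster thought the dipole weakly bound and high in energy. It thought the alkene well matched to that dipole. The forecaster reasoned that this match would keep the intrinsic barrier down. It reasoned that bending the dipole and losing the nitrile bonding would still cost something. A figure for the barrier was the forecaster's last step on this question.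

Where on the path should the saddle point lie? The forecaster reasoned that a strongly exothermic closure and long forming distances would place the transition state early.

Now the climb itself. Energies are given in electronic energy at ωB97M-V/def2-TZVP//B3LYP-D3(BJ)/def2-SVP in the gas phase, unless something else is named, and a barrier is counted from the separated molecules. The calculation gives a barrier of 7.6 kcal/mol in electronic energy above the separated molecules at ωB97M-V/def2-TZVP//B3LYP-D3(BJ)/def2-SVP in the gas phase. The blind forecast of 13.0 kcal/mol for the barrier in electronic energy above the separated molecules at ωB97M-V/def2-TZVP//B3LYP-D3(BJ)/def2-SVP in the gas phase came out 5.4 kcal/mol too high.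

How much energy does the whole step release? The calculation arrives at a reaction energy in electronic energy between the separate, relaxed molecules of the two sides at ωB97M-V/def2-TZVP//B3LYP-D3(BJ)/def2-SVP in the gas phase that comes to -55.5 kcal/mol.

What does reaching the saddle point demand of each partner? The electronic distortion energy of partner A at B3LYP-D3(BJ)/def2-SVP in the gas phase, 13.5 kcal/mol, is larger than that of partner B, 5.1 kcal/mol. Against this stands an electronic interaction energy of -17.7 kcal/mol between the two distorted partners at the transition state at B3LYP-D3(BJ)/def2-SVP in the gas phase.

Which pair of frontier orbitals lies closer in energy? The gap from the HOMO of partner B to the LUMO of partner A at B3LYP-D3(BJ)/def2-SVP, 5.1 eV, is smaller than the gap from the HOMO of partner A to the LUMO of partner B at B3LYP-D3(BJ)/def2-SVP, 5.8 eV.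

What kind of path is it? The path has a single stage, and its saddle point has a single imaginary frequency of 332i cm-1.

How long are the forming bonds at that saddle point? The optimised structure has C2-C5 measuring 2.16 Å at the transition state. The forecast of 2.20 Å for C2-C5 came out 0.04 Å too long, which counts as a hit. At the sulfur end, the same structure has S1-C6 measuring 3.01 Å. The forecast of 2.60 Å for S1-C6 came out 0.41 Å too short.

How far have the bonds come? The bond orders are of Wiberg's kind, in the IAO basis and the charges are IAO charges, at B3LYP-D3(BJ)/def2-SVP. The two new bonds stand at a C2-C5 bond order of 0.31 at the transition state and an S1-C6 bond order of 0.19. The two forming bonds have made 25% of their change in bond order on average. The blind forecast that the transition state would be early holds: the transition state is early.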